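`COc1cccc(/[C:1](=[N:6]\C)[O:9][C:8](C)=O)c1`

N6-C8 forms and O9-C8 breaks, both at the acetyl carbon C8, in this reaction: `COc1cccc(/[C:1](=[N:6]\C)[O:9][C:8](C)=O)c1>>COc1cccc([C:1]([N:6](C)[C:8](C)=O)=[O:9])c1`. As drawn, from left to right, this step is a Mumm rearrangement.

Note to self, start with the reactant, `C/[N:6]=[C:1](/[O:9][C:8](C)=O)c1cccc(OC)c1`. C1 is the hub and carries three things: the aryl ring, a double bond to N6 and a single bond to O9. The aryl ring is a six-membered benzene ring with a methoxy group meta to the carbon that bears C1. N6 has C1 and one methyl group as its neighbours. O9 links C1 to C8. C8 is the carbonyl carbon of an acetyl group, so it has its own doubly bonded oxygen, which carries no label, and a methyl group. Read along the chain: N6, C1, O9, C8. The two atoms that have to bond stand at the ends of that chain, in one molecule. There is no second molecule on either side of the arrow, and reactant and product are isomers.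

The changes: N6-C8 forms and O9-C8 breaks, which takes the acetyl group from O9 to N6. C1-O9 rises to a double bond, and C1-N6 drops to a single bond. New in the product, `COc1cccc([C:1](=[O:9])[N:6](C)[C:8](C)=O)c1`: N6 now bears three carbons, namely C1, its methyl group and C8, and C1 is a carbonyl carbon with O9 as its oxygen, still attached to the aryl ring.

The geometries come from B3LYP-D3(BJ)/def2-SVP; the barriers, electronic energies in the gas phase, count from the reactant at its lowest located minimum. The barrier of this step: 16.8 kcal/mol at B3LYP-D3(BJ)/def2-SVP; 19.1 kcal/mol at ωB97M-V/def2-TZVP; the move, +2.3 kcal/mol. That move has a median of +1.9 kcal/mol in its class (39 steps computed alike) and runs from +0.8 kcal/mol to +2.7 kcal/mol in eight of ten: this step lies inside that span. In eight of ten or more of these steps the class's median, added to the barrier at B3LYP-D3(BJ)/def2-SVP, gave the barrier at ωB97M-V/def2-TZVP to within 1.1 kcal/mol: on a next step of the class computed alike allow for that much. This step's own sum, 18.7 kcal/mol, misses its barrier at ωB97M-V/def2-TZVP by 0.4 kcal/mol: within the allowance.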